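Study notes, one step. The ring where the bonds change holds five atoms at the saddle point of `Fc1cccc([C:9]#[N+:7][O-:6])c1.O=C[C:3](Cl)=[CH2:2]>>O=C[C@:3]1(Cl)[O:6][N:7]=[C:9](c2cccc(F)c2)[CH2:2]1`: C9, N7, O6, C3 and C2, and the transition state is the one with the formyl carbonyl group s-cis to the reacting C2-C3 double bond.

Take the partners one at a time. `[O-:6][N+:7]#[C:9]c1cccc(F)c1` is a nitrile oxide, a three-atom chain with C9 triple-bonded to N7 and N7 single-bonded to O6, a formal plus on N7 and a formal minus on O6. C9 also carries a phenyl ring with fluorine meta to it. The other partner, `[CH2:2]=[C:3](Cl)C=O`, has one carbon-carbon double bond, C2-C3. C2 is a bare methylene end, and C3 bears chlorine and a formyl group.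

The chain has two ends, C9 and O6, and the double bond has two ends, C2 and C3. Two pairings can be written, and the drawn product `O=C[C@@:3]1(Cl)[CH2:2][C:9](c2cccc(F)c2)=[N:7][O:6]1` shows which one this is: C9 joins the methylene carbon C2, and O6 joins C3, the carbon with the chlorine. So C9-C2 is the new carbon-carbon bond and O6-C3 the new carbon-oxygen bond.

Now the bookkeeping, atom by atom. C9 holds four bonds on both sides: three to N7 and one to the phenyl ring in the reactant; two to N7, one to the phenyl ring and one to C2 in the product. N7 goes from four bonds to three and has lost its formal plus. O6 goes from one bond to two and has lost its formal minus. C2 keeps both hydrogens and now links C3 to C9. C3 ends up bonded to O6, C2, chlorine and the formyl carbon. The bonds to chlorine, to fluorine and within the formyl group stay as drawn.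

How high is the barrier to closing this ring?

Energies are electronic, at B3LYP-D3(BJ)/def2-SVP; the barrier is counted from the complex of the two partners; each number in a solvent rests on single points at the gas-phase geometries and is set against the gas phase; 0.5 kcal/mol or less counts as about the same.

The calculation gives this step a barrier of 13.5 kcal/mol in the gas phase.

Acetonitrile lowers the barrier by 1.3 kcal/mol in the conductor-like model and lowers it by 1.7 kcal/mol in SMD.

Toluene lowers the barrier by 0.7 kcal/mol in the conductor-like model and lowers it by 0.8 kcal/mol in SMD.

Of the two solvents in the conductor-like model, acetonitrile gives the lower barrier, by 0.6 kcal/mol.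

By charge is meant the IAO charge.

The labelled atoms are C9, N7 and O6 of the nitrile oxide and C2 and C3 of the alkene: C9-C2 and O6-C3 form, C9-N7 drops to a double bond, C2-C3 drops to a single bond, and O6-N7 is drawn single on both sides.

The labelled atoms bear about as much charge, whatever its sign, at the transition state as at the reactant end of the path.

In every 100 steps computed alike whose labelled atoms bear about as much charge, signs aside, at the transition state, acetonitrile in the conductor-like model lowers the barrier in 51, raises it in 16 and leaves it about the same in 33: this step belongs to the 51 with the lower barrier; in SMD acetonitrile lowers this step's barrier.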